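`CC/[CH:1]=[N+:4](/C)[O-:8].FC(F)C[C:9]#[CH:7]`

Five atoms make up the ring in which the bonds change: C1, N4 and O8 of the nitrone, and C7 and C9 of the alkyne. The reaction as drawn is `CC/[CH:1]=[N+:4](/C)[O-:8].FC(F)C[C:9]#[CH:7]>>CC[C@@H:1]1[N:4](C)[O:8][CH:7]=[C:9]1CC(F)F`. The step drawn here, read from left to right, is a 1,3-dipolar cycloaddition of a nitrone to an alkyne.

The nitrone `CC/[CH:1]=[N+:4](/C)[O-:8]` carries an ethyl group and one hydrogen on C1 and a methyl group on N4. The formal positive charge sits on N4 and the formal negative charge on O8. C1 and N4 are joined by a double bond, N4 and O8 by a single bond, so the three atoms form a chain with C1 and O8 at its ends. The alkyne `FC(F)C[C:9]#[CH:7]` is terminal: C7 bears the hydrogen, and C9 bears a methylene group that leads to a carbon with two fluorine atoms.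

Two bonds form, C1-C9 and O8-C7. They pair the carbon end of the chain with the substituted alkyne carbon, and the oxygen end with the terminal alkyne carbon. C1-N4 drops to a single bond. C9-C7, a triple bond in the alkyne, stands as a double bond in the product `CC[C@@H:1]1[N:4](C)[O:8][CH:7]=[C:9]1CC(F)F`, where C7 still bears its hydrogen. The drawing of the product shows neither formal charge, and N4 is bonded to O8, C1 and its methyl group. C1 is now a stereocentre, carrying the ethyl group, a hydrogen, N4 and C9.

The setting, unless another is named: electronic energy, B3LYP-D3(BJ)/def2-SVP, the gas phase, with a barrier measured from the complex of the two partners. Bond orders are Wiberg bond orders in the IAO basis. The path runs in one stage.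

The pairs of atoms to look at are C1 with C9 and O8 with C7. Once 4% of the stretch of the path in which the bonds change lies behind, the electronic energy at B3LYP-D3(BJ)/def2-SVP in the gas phase has come to 8.6 kcal/mol above the complex of the two partners; C1-C9 measures 2.64 Å (bond order 0.06), O8-C7 measures 2.45 Å (0.08).

How high is the barrier of this step? The calculation gives a 17.3 kcal/mol barrier above the complex of the two partners, in electronic energy at B3LYP-D3(BJ)/def2-SVP in the gas phase. Beside it stands a 20.4 kcal/mol barrier above the complex of the two partners, in electronic energy at ωB97M-V/def2-TZVP//B3LYP-D3(BJ)/def2-SVP in the gas phase.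

Where on the path does the transition state lie? The transition state comes at 40% of the stretch of the path in which the bonds change. How far have the bond changes come there? Judged by how far the bond changes have come at the transition state, 32% on average (under 40% early, over 60% late), the transition state is early; the per cent of the stretch says where it lies on the way, which is another measure. Look again at C1-C9 and O8-C7: once 40% of the stretch of the path in which the bonds change lies behind, the electronic energy at B3LYP-D3(BJ)/def2-SVP in the gas phase has come to 17.3 kcal/mol above the complex of the two partners; C1-C9 measures 2.20 Å (bond order 0.33), O8-C7 measures 2.10 Å (0.33).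

The point at 40% of that stretch is not the path's end: its energy stands 58.8 kcal/mol above the minimum at the product end of the path. The step has a reaction energy that comes to -41.5 kcal/mol between the minima at the two ends of the path, in electronic energy at B3LYP-D3(BJ)/def2-SVP in the gas phase.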